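The part that moves is the bond joining a pair of rings, and you asked what it costs to swing those rings past each other. In each the step is a rotation around the bond that joins two aromatic rings, through the plane. All the figures below come from the same source. Both energies and geometries are those of the neural network potential OrbMol v2. Read each drawing by finding the axis first, then noting the four atoms that flank it.

Begin with `[CH3:1][c:8]1[n:3]([c:5](c(/C=C2/C(=O)N(C)/C(S2)=N/C)c1)C)-[c:4]1[cH:2]c(C)cc[c:7]1OC`, molecule A, whose axis is N3-C4, with N3 in a pyrrole ring and C4 in a benzene ring. The pyrrole also carries, through a methine bridge, a thiazolidinone ring with a methylimino group, and the benzene ring has a further methyl group on the carbon beyond C2. Next to the axis of molecule A, C7 bears a methoxy group, C2 bears a hydrogen, C8 bears a methyl group and C5 bears a methyl group. Going through the plane brings C8 of molecule A past C2 and C5 past C7. In the starting form the twist of one ring against the other of molecule A is about 75°, at the top of the barrier 8°, in the final form about 80°. Where C8 of molecule A passes C2, the nearest approach is H1···H2 at 1.83 Å.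

Now take `n1c([c:12]([CH3:11])[n:9](-[c:14]2[cH:15]cc(C)c[c:10]2C)[n:16]1)C(=O)Nc1c(C)c(Cl)ccc1`, molecule B, where N9-C14 links a triazole to a benzene ring. The triazole carbon beside C12 holds an amide leading out to a second benzene ring with chlorine and methyl groups, and a further methyl group sits opposite C14. Next to the axis of molecule B, N16 is bare, C12 bears a methyl group, C15 bears a hydrogen and C10 bears a methyl group. In the flat form of molecule B C12 lines up with C15, and N16 with C10. The twist about N9-C14 of molecule B goes from about 75° in the starting form to 0° at the top of the barrier and to about 70° in the final form. At the top of the barrier, where C12 of molecule B meets C15, H11···H15 is down to 2.03 Å.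

Last comes `n1cnsc1NS(c1ccc(c(C#N)c1)[O:24][c:23]1[c:19](-[c:21]2[c:22](C)cn[n:18]2[CH3:17])[cH:20]c(cc1)C)(=O)=O`, molecule C, where C19-C21 links a benzene ring to a pyrazole. O24 ties C23 to a second benzene ring carrying a cyano group and a sulfonamide, whose nitrogen leads on to a thiadiazole, and a further methyl group sits on the carbon next to C20. Of the four atoms beside the axis of molecule C, C23 bears an ether oxygen, C20 bears a hydrogen, C22 bears a methyl group and N18 bears a methyl group. Going through the plane brings C23 of molecule C past N18 and C20 past C22. At the top of the barrier the twist about C19-C21 of molecule C comes to 1°; it is about 55° in the starting form and about 60° in the final form. Where C23 of molecule C passes N18, O24···H17 closes to 2.29 Å at the top of the barrier.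

With every axis in view, how do the barriers rank? The potential approximates ωB97M-V in def2-TZVPD. Keep that footing in mind for the figures that follow. The measure is gas-phase electronic energy, from the first minimum. The computation gives a 29.3 kcal/mol barrier for molecule A and a saddle point 8.9 kcal/mol above the start for molecule B. Beside them stands a climb of 14.6 kcal/mol to the saddle point for molecule C. A single starting conformer stands behind each barrier. The end minus the start of molecule A comes to 0.0 kcal/mol, and the two count as level. Each molecule has a single located transition state here, and more may exist. The end of molecule B lies at 0.0 kcal/mol against the start, which counts as level. The barriers rise in the order molecule B, molecule C, molecule A. End minus start of molecule C is 0.6 kcal/mol, too little to call one the lower. These are different molecules, so a gap in barrier need not come from the axis alone.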